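Notes to self, starting at the reactant end of the path: two molecules, `[CH2-]/[N+](C)=C/C` and `CC#COC`, and neither new bond exists yet. The step as drawn, labels on the reacting atoms included: `C/[N+:8]([CH2-:3])=[CH:2]\C.CO[C:1]#[C:6]C>>CO[C:1]1=[C:6](C)[CH2:3][N:8](C)[C@H:2]1C`. As drawn, from left to right, this step is a 1,3-dipolar cycloaddition of an azomethine ylide to an alkyne.

Read the ylide atom by atom. N8 carries a methyl group and the formal plus charge. It is double-bonded to C2, which bears a methyl group and one hydrogen, and single-bonded to C3, a methylene end with the formal minus charge. In the alkyne, C1 bears the methoxy group and C6 a methyl group, and C1-C6 is drawn triple.

Now match the ends: C3 has to reach C6, and C2 has to reach C1. Two bonds form, C2-C1 and C3-C6, and no drawn bond breaks. The product, `CO[C:1]1=[C:6](C)[CH2:3][N:8](C)[C@H:2]1C`, is a ring of five atoms, running C1, C6, C3, N8, C2. In that ring C2-N8 drops to a single bond, N8 and C3 carry no formal charge, and C1-C6 is drawn double, with the methoxy group still on C1 and the methyl group still on C6. C2 is a stereocentre in the drawing, with its hydrogen and methyl group.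

Two things to settle on the way along the path: the height of the barrier and the place of the transition state.

Conventions for the numbers: read every energy as electronic energy at B3LYP-D3(BJ)/def2-SVP in the gas phase unless the sentence names something else, and every barrier as measured from the complex of the two partners. The charges are IAO charges and the bond orders are of Wiberg's kind, in the IAO basis.

The atoms to watch are C2 and C1, C3 and C6: once 1% of the stretch of the path in which the bonds change lies behind, the electronic energy at B3LYP-D3(BJ)/def2-SVP in the gas phase has come to 3.5 kcal/mol above the complex of the two partners; C2-C1 measures 2.78 Å (bond order 0.05), C3-C6 measures 2.96 Å (0.05).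

How high is the barrier? The calculation gives a barrier above the complex of the two partners, in electronic energy at B3LYP-D3(BJ)/def2-SVP in the gas phase that comes to 4.4 kcal/mol, and beside it stands a barrier above the complex of the two partners, in electronic energy at ωB97M-V/def2-TZVP//B3LYP-D3(BJ)/def2-SVP in the gas phase that comes to 4.5 kcal/mol.

Where does the transition state lie? The transition state is reached at 22% of the stretch of the path in which the bonds change.

And what kind of transition state is it, going by the bond orders of the two forming bonds? At the transition state the two forming bonds stand, on average, at 14% of their change in bond order; under 40% counts as early and over 60% as late, so it is early; the per cent of the stretch measures something else, the place on the way. Along the path the bonds change in one stage.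

Now C2-C1 and C3-C6 again: once 74% of the stretch of the path in which the bonds change lies behind, the electronic energy at B3LYP-D3(BJ)/def2-SVP in the gas phase has come to 29.6 kcal/mol below the complex of the two partners; C2-C1 measures 1.82 Å (bond order 0.79), C3-C6 measures 2.07 Å (0.72).

At 74% of that stretch the path is not yet at its end: the energy there lies 53.1 kcal/mol above the minimum at the product end of the path. For the whole step the calculation finds a reaction energy of -82.7 kcal/mol between the minima at the two ends of the path, in electronic energy at B3LYP-D3(BJ)/def2-SVP in the gas phase.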